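I take the drawing as it stands: `O(c1[c:7]c(ccc1/N=C/c1c(=O)c2cc(ccc2oc1)Br)F)C[CH:4]=[CH2:3]>>c1(c2OC[C@@H:4]([c:7]2c(F)cc1)[CH2:3])/N=C/c1c(=O)c2c(ccc(Br)c2)oc1`. C7 carries no hydrogen. One ring neighbour of C7 bears fluorine. The other bears the oxygen of the allyl ether. That oxygen is joined through a methylene group to C4, the inner alkene carbon, and C3 is the terminal methylene. One bond forms: C4-C7. C3-C4 becomes a single bond. The step is a closure of a five-membered ring by an aryl radical at an allyl group.

Now the forecast, before any number. The forecaster reasoned that high s character and no delocalisation to lose would make the aryl radical very reactive. It argued that the new carbon-carbon bond would be stronger than the alkene bond lost. The forecaster thought that fluorine should make the radical centre more electrophilic and should help attack on the alkene. It assumed that freezing the allyl rotations would add a small entropy cost to the barrier. It pictured an early transition state. The forecaster judged that the constraint of the tether should partly offset that early character.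

Now the transition state. I read C4-C7 at 2.34 Å in the transition structure and C3-C4 at 1.34 Å at the transition state. On the forming bond, the guess of 2.32 Å for C4-C7 ended up 0.02 Å too short. For comparison I take C3-C4 at 1.32 Å at the path's reactant end. Then come C3-C4 at 1.48 Å at the product end of the path and C4-C7 at 1.52 Å in the path's last minimum.

Next, the energy. Here, barriers count from the minimum on the reactant side, as gas-phase free energy (low modes after Grimme, 298 K, 1 atm). Behind the coordinates and energies stands OrbMol v2, a neural network potential. The calculation yields a 2.0 kcal/mol barrier. The blind forecast of 6.0 kcal/mol for the barrier proved 4.0 kcal/mol too high. Where does the step finish? I arrive at a reaction energy that comes to -35.0 kcal/mol from the first minimum to the last. One starting conformer underlies the barrier. The potential imitates ωB97M-V with def2-TZVPD.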